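The forecaster could see the structures of the two molecules and of the product, the bonds that change, the level and the medium. It could see no number of the calculation: no energy, no length, no bond order.

The reaction as drawn is `c1csc([C:8]#[CH:1])c1.C[B:7](C)[Cl:4]>>C[B:7](C)/[C:8](c1cccs1)=[CH:1]\[Cl:4]`. As drawn, from left to right, this step is a haloboration of an alkyne, boron and the halogen adding to one side over four centres. Partner A is `[CH:1]#[C:8]c1cccs1`, which bears C1 and C8, and partner B is `C[B:7](C)[Cl:4]`, which bears Cl4 and B7. In the drawing, C8 carries the sulfur-containing ring and C1 is the terminal carbon of the triple bond. C8-B7 forms, C1-Cl4 forms and B7-Cl4 breaks.

How hard should this step be? From the structures, boron should be the electrophile, and its empty orbital should engage the triple bond. The forecaster reasoned that positive character would develop on C1, where the ring could not help. It judged this orientation to be electronically the less favoured one. The two methyl groups on boron were expected to dampen its electrophilicity and to push the barrier up further.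

What should the saddle point look like? The forecaster pictured boron already bound to C8 and chlorine still largely attached to boron. It expected C8-B7 to be short there and C1-Cl4 to be still long. The forecaster reasoned that one new bond would be largely made and the other only partly, and it judged the transition state to be central.

What does the optimised saddle point have for the bond to boron? The path closes with C8-B7 measuring 1.59 Å at the product end of the path, and the saddle point has C8-B7 measuring 1.77 Å at the transition state. The forecast of 1.85 Å for C8-B7 is 0.08 Å longer than the calculated value and counts as a hit.

And the bond from chlorine to carbon? The same two points of the path give C1-Cl4 measuring 1.75 Å at the product end of the path and C1-Cl4 measuring 2.41 Å at the transition state. For the carbon-chlorine distance, the forecast of 2.35 Å for C1-Cl4 is 0.06 Å shorter than the calculated value and counts as a hit. The bond that must break starts from B7-Cl4 measuring 1.79 Å at the reactant end of the path and stands at the saddle point with B7-Cl4 measuring 2.00 Å at the transition state.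

How far has each bond come at that point? Bond orders are Wiberg bond orders in the IAO basis and charges are IAO charges, at B3LYP-D3(BJ)/def2-SVP. The saddle point shows a C8-B7 bond order of 0.55 at the transition state, a C1-Cl4 bond order of 0.26 and a B7-Cl4 bond order of 0.73. Bond by bond, C8-B7 has covered 58% of the way to its product bond order, and C1-Cl4 has covered 25% of the way to its product bond order. B7-Cl4 has covered 39% of the way to its product bond order. Of the two new bonds, C8-B7 is further along than C1-Cl4 at the transition state. On average the three forming and breaking bonds stand at 41% of their change in bond order at the transition state. The blind forecast that the transition state would be central holds: this is a central transition state.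

What happens between the two ends of the path? Along the path the bonds change in one stage, and along the path C1-Cl4 and B7-Cl4 change together.

How do the partners share charge at the saddle point? The frontier orbitals of the two molecules come in here. The gap from the HOMO of partner A to the LUMO of partner B at B3LYP-D3(BJ)/def2-SVP, 5.6 eV, is smaller than the gap from the HOMO of partner B to the LUMO of partner A at B3LYP-D3(BJ)/def2-SVP, 6.6 eV. Across the pair, partner A has given up 0.24 e of charge at the transition state, and partner B has taken up 0.24 e of charge at the transition state.

What does it cost to bring the partners to that geometry? Energies are given in electronic energy at ωB97M-V/def2-TZVP//B3LYP-D3(BJ)/def2-SVP in the gas phase, unless something else is named, and a barrier is counted from the complex of the two partners. On the distortion of the two molecules, the electronic distortion energy of partner B at B3LYP-D3(BJ)/def2-SVP in the gas phase, 25.4 kcal/mol, is larger than that of partner A, 15.3 kcal/mol. Against that stands an electronic interaction energy of -23.3 kcal/mol between the two distorted partners at the transition state at B3LYP-D3(BJ)/def2-SVP in the gas phase. Between the ends of the path, the calculation has a -5.4 kcal/mol reaction energy in electronic energy between the minima at the two ends of the path at ωB97M-V/def2-TZVP//B3LYP-D3(BJ)/def2-SVP in the gas phase.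

How high, then, is the barrier above the complex? Keeping the structures of the saddle point and of the minima on both sides as B3LYP-D3(BJ)/def2-SVP gave them, the barrier in electronic energy above the complex of the two partners in the gas phase is 23.6 kcal/mol at B3LYP-D3(BJ)/def2-SVP, 21.5 kcal/mol at PBE0-D3(BJ)/def2-TZVP, 27.9 kcal/mol at ωB97X-D/6-311+G(d,p), 27.5 kcal/mol at ωB97X-D/def2-TZVP and 25.2 kcal/mol at ωB97M-V/def2-TZVP. The blind forecast of 27.0 kcal/mol for the barrier in electronic energy above the complex of the two partners at ωB97M-V/def2-TZVP//B3LYP-D3(BJ)/def2-SVP in the gas phase lies 1.8 kcal/mol over the calculated value and counts as a hit.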